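What does the barrier of this step do when the calculation changes, and what should I allow for on a next step of the same kind?

Start with the groups on and next to the reacting atoms, which you can read straight off the drawing: `[H]/N=C(\N[NH:8][CH3:9])[N:4](C)N>>[H]/N=C(\N[NH-:8])[N+:4](C)(N)[CH3:9]`. By its class are meant the steps of two public data sets, computed anew, that share its pattern of bonds formed, broken and changed in order between the same elements.

The reactant is one neutral molecule built around a central carbon that carries three nitrogens. One of these is an imine nitrogen, joined to the central carbon by a double bond and bearing a hydrogen. The second is N4, which has a methyl group and an amino group besides the central carbon, and bears no hydrogen of its own. The third is an inner nitrogen with one hydrogen, joined by a single bond to N8. N8 bears one hydrogen and the methyl group whose carbon is C9. C9 has three hydrogens, and N8 is its one neighbour other than hydrogen. Both reacting nitrogens therefore carry a methyl group in the reactant: N4 an unlabelled one, N8 the labelled one. Along the skeleton, two atoms lie between N4 and N8: the central carbon and the inner nitrogen.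

One molecule goes in and one comes out, and two bonds change. C9-N8 breaks and C9-N4 forms, so C9 passes from N8 to N4 within the one molecule. The new bond in the product is C9-N4: N4 now bears two methyl groups, the amino group and the central carbon, with a formal positive charge, while N8 bears its hydrogen and the inner nitrogen, with a formal negative charge.

On geometries from B3LYP-D3(BJ)/def2-SVP throughout: electronic energies in the gas phase, with barriers from the minimum at the reactant end of the path. From B3LYP/def2-SVP to B3LYP-D3(BJ)/def2-SVP this step's barrier goes from 88.5 kcal/mol to 86.6 kcal/mol: by -1.9 kcal/mol. Eight of ten of the 59 steps of its class computed alike show a move between -0.6 kcal/mol and +0.7 kcal/mol, with a median of +0.3 kcal/mol: this step lies under the lower end of that span. The class's median move, +0.3 kcal/mol, is small: what counts on a next step of this class computed alike is the allowance: the barrier at B3LYP/def2-SVP with the median added came within 0.9 kcal/mol of the barrier at B3LYP-D3(BJ)/def2-SVP in eight of ten or more of these steps. On this step itself 88.5 kcal/mol with the median added gives 88.8 kcal/mol, 2.2 kcal/mol from the 86.6 kcal/mol at B3LYP-D3(BJ)/def2-SVP: outside that allowance; with nothing added the two barriers lie 1.9 kcal/mol apart; this step is itself among the 59 steps counted.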